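The question: what barrier do two kinds of calculation give for one step, where does that step stand among its class, and what allowance serves a next step of that class? The step, as drawn, is `C[C@@:2](O)(N[CH:1]=[O:5])[CH:4]=O>>C[C@@:2]1(O)N[C@@H:1]1[O:5][CH:4]=O`. C2 is a fully substituted carbon: it carries a methyl group, a hydroxyl group, the nitrogen of a formamide group and the aldehyde carbon C4. C1 is the formyl carbon on that nitrogen, with one hydrogen and a double bond to O5. C4 bears one hydrogen and its own carbonyl oxygen. The steps classed with this one are steps that start from one molecule, taken from two public data sets and computed anew; they share one pattern of bonds with it: a carbon-carbon bond forms, a carbon-oxygen bond forms, a carbon-carbon bond breaks and a carbon-oxygen double bond becomes a single bond. In the steps of one class the same bonds change and the same ones share an atom; the members have at most 10 non-hydrogen atoms. The reactant is an aldehyde and a formamide in one molecule, and the hydroxyl group stands on the carbon next to the aldehyde carbon. Between C2 and C1, both bonded to the nitrogen, the new bond C2-C1 forms. C2-C4 breaks, and C4-O5 forms. C1-O5 drops to a single bond. At the saddle point the reacting atoms C1, C2, C4 and O5 form a ring of four atoms. The product, `C[C@@:2]1(O)N[C@@H:1]1[O:5][CH:4]=O`, is an aziridine: its new three-membered ring holds C2, the nitrogen and C1, and C1 now bears a formate ester group through O5, with C4 as the formyl carbon of that ester. Geometries from B3LYP-D3(BJ)/def2-SVP; on them electronic energies in the gas phase, barriers from the minimum at the reactant end of the path. At B3LYP-D3(BJ)/def2-SVP this step's barrier is 86.9 kcal/mol, at ωB97M-V/def2-TZVP 85.6 kcal/mol: a move by -1.3 kcal/mol. The class's own record, 119 steps computed alike: a median move of -0.3 kcal/mol, eight of ten from -3.0 kcal/mol to +3.2 kcal/mol: this step lies inside that span. In the median the class hardly moves, by -0.3 kcal/mol: what matters is the allowance; for a next step of this class computed alike, add the class's median to its barrier at B3LYP-D3(BJ)/def2-SVP and allow 3.5 kcal/mol either way for the barrier at ωB97M-V/def2-TZVP: eight of ten or more of the counted steps lay inside. If nothing is added, this step's barrier at B3LYP-D3(BJ)/def2-SVP is 1.3 kcal/mol off the one at ωB97M-V/def2-TZVP; with the median added the sum reads 86.6 kcal/mol and misses by 1.0 kcal/mol: within the allowance. This step belongs to the 119 steps counted.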